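The question is what happens to the barrier when benzonitrile sulfide adds to a terminal alkyne and the group on the alkyne is an oxazol-2-yl ring in one case and a cyclopropyl ring in the other.

The reaction of the oxazol-2-yl member is drawn as `c1ccc([C:5]#[N+:7][S-:3])cc1.c1coc([C:8]#[CH:2])n1>>c1ccc(-[c:5]2[n:7][s:3][cH:2][c:8]2-c2ncco2)cc1`. The dipole `c1ccc([C:5]#[N+:7][S-:3])cc1` carries a phenyl ring on C5, and S3 stands at its other end. The alkyne `c1coc([C:8]#[CH:2])n1` has a hydrogen on C2 and the oxazol-2-yl ring on C8. The alkyne of the other member, `C1CC1[C:8]#[CH:2]`, has a cyclopropyl ring on C8. Two bonds form, C5-C8 and S3-C2. The group that varies sits on C8, an atom that gains a bond.

The forecaster reasoned that this dipole would react best with an alkyne that has a low-lying empty orbital. The forecaster argued that the oxazol-2-yl group should act as a pi-acceptor on the triple bond and should spread the developing charge over its ring. The forecaster thought that the cyclopropyl group would offer no such orbital and would move the frontier levels of the alkyne the wrong way. The forecaster expected the oxazol-2-yl member to have the lower barrier, and it guessed a figure for the gap.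

The level is ωB97M-V/def2-TZVP//B3LYP-D3(BJ)/def2-SVP in the gas phase, the energies are given in electronic energy and a barrier is counted from the separated molecules, unless something else is named. Concerning the order of the two barriers, the blind forecast that the oxazol-2-yl member would have the lower barrier holds: the barrier in electronic energy above the separated molecules at ωB97M-V/def2-TZVP//B3LYP-D3(BJ)/def2-SVP in the gas phase for the oxazol-2-yl member, 7.3 kcal/mol, is lower than that for the cyclopropyl member, 12.2 kcal/mol. The size of the gap is the second point: the blind forecast of 2.5 kcal/mol for the gap by which the oxazol-2-yl member would lie below the other, both barriers taken in electronic energy above the separated molecules at ωB97M-V/def2-TZVP//B3LYP-D3(BJ)/def2-SVP in the gas phase, came out 2.4 kcal/mol too small. In the calculation, the barrier in electronic energy above the separated molecules at ωB97M-V/def2-TZVP//B3LYP-D3(BJ)/def2-SVP in the gas phase of the oxazol-2-yl member lies 4.9 kcal/mol below that of the cyclopropyl member. The level used for the geometries offers one further comparison: the barrier in electronic energy above the separated molecules at B3LYP-D3(BJ)/def2-SVP in the gas phase for the cyclopropyl member, 8.8 kcal/mol, is higher than that for the oxazol-2-yl member, 4.5 kcal/mol. At the product end of the step, the reaction energy in electronic energy between the separate, relaxed molecules of the two sides at ωB97M-V/def2-TZVP//B3LYP-D3(BJ)/def2-SVP in the gas phase for the oxazol-2-yl member, -88.5 kcal/mol, is lower than that for the cyclopropyl member, -84.6 kcal/mol.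

Now the two transition states. By bond order is meant the Wiberg bond order in the IAO basis, by charge the IAO charge, at B3LYP-D3(BJ)/def2-SVP. The transition state is early in both members. The bond to ask about is C5-C8, at the atom that carries the varied group, and then its partner S3-C2. The two members are about the same in the share of its change in bond order that C5-C8 has made and the share of its change in bond order that S3-C2 has made, all at the transition state. Within the cyclopropyl member, S3-C2 and C5-C8 are about equally far along at the transition state of the cyclopropyl member.

The charges on the reacting atoms remain. C5 carries 0.11 e on C5 at the transition state of the cyclopropyl member, set against 0.13 e on C5 at the transition state of the oxazol-2-yl member. At the atom bearing the group, the charge on C8 at the transition state of the oxazol-2-yl member, -0.10 e, is more negative than that at the transition state of the cyclopropyl member, -0.07 e. At the sulfur end of the dipole, the charge on S3 at the transition state of the cyclopropyl member, 0.04 e, is more negative than that at the transition state of the oxazol-2-yl member, 0.08 e. At the terminal alkyne carbon, the charge on C2 at the transition state of the cyclopropyl member, -0.22 e, is more negative than that at the transition state of the oxazol-2-yl member, -0.17 e.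

Does the charge on C2 go along with the barrier in this pair?

In this pair the lower barrier in electronic energy above the separated molecules at ωB97M-V/def2-TZVP//B3LYP-D3(BJ)/def2-SVP in the gas phase goes with the less negative charge on C2 at the transition state.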